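What did the forecaster have to work with, and what was hidden from it? It could see the structures, the bonds that change, the level and the medium. It could see no computed number of any kind, so every statement about energy or distance would have to come from the drawing alone.

Start, then, from that drawing. The reaction runs `Fc1ccc([C:4]#[N+:8][O-:7])cc1.CC[C:6]#[CH:3]>>CC[c:6]1[c:4](-c2ccc(F)cc2)[n:8][o:7][cH:3]1`. The step drawn here, read from left to right, is a 1,3-dipolar cycloaddition of a nitrile oxide to an alkyne. Partner A is `[O-:7][N+:8]#[C:4]c1ccc(F)cc1`, which bears C4, O7 and N8, and partner B is `[CH:3]#[C:6]CC`, which bears C3 and C6.

What can be read off directly? In partner A, C4 carries the fluorinated ring and is drawn with a triple bond to N8, and N8 carries O7, with a positive formal charge on N8 and a negative one on O7. In partner B, C6 carries the ethyl group and is drawn with a triple bond to C3, and C3 carries the hydrogen. On the right, C4 is joined to C6 and O7 to C3. Two bonds form, C4-C6 and O7-C3, so a ring of five atoms closes. The ethyl group ends up on the ring carbon beside the one that bears the fluorinated ring.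

From these structures the forecaster reasoned that the bond to C6 would give a slightly worse orbital match than a bond to C3. It also thought that the ethyl group beside the aryl ring would add to the barrier. The forecaster judged that both penalties would stay small with so small an alkyl group and so remote a fluorine. The forecaster guessed a single figure for the barrier above the complex of the two partners. It reasoned that building the new ring would release a great deal of energy, and it concluded that the transition state should be early, with long forming bonds. It expected the carbon-oxygen bond to be the longer of the two at that point.

Each of these claims needs its number, and each number needs a footing. Before any energy, the footing: energies are given in electronic energy at ωB97M-V/def2-TZVP//B3LYP-D3(BJ)/def2-SVP in the gas phase and a barrier is counted from the complex of the two partners, unless something else is named.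

Is there a stopover between the two ends? The path has a single stage. How much energy separates those ends? The step comes with a reaction energy of -77.4 kcal/mol at ωB97M-V/def2-TZVP//B3LYP-D3(BJ)/def2-SVP in the gas phase, in electronic energy, between the minima at the two ends of the path.

How high is the saddle point, and how much does the answer depend on the method? The barrier in electronic energy above the complex of the two partners in the gas phase, always with the saddle point and the minima on both sides as optimised at B3LYP-D3(BJ)/def2-SVP, comes to 17.7 kcal/mol at B3LYP-D3(BJ)/def2-SVP, 17.1 kcal/mol at B3LYP/6-31G(d), 18.2 kcal/mol at PBE0-D3(BJ)/def2-TZVP, 20.8 kcal/mol at ωB97X-D/def2-SVP and 20.2 kcal/mol at ωB97M-V/def2-TZVP. The blind forecast of 14.0 kcal/mol for the barrier in electronic energy above the complex of the two partners at ωB97M-V/def2-TZVP//B3LYP-D3(BJ)/def2-SVP in the gas phase was 6.2 kcal/mol too low.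

What has to be paid to bring the partners into shape? The electronic distortion energy of partner A at B3LYP-D3(BJ)/def2-SVP in the gas phase, 18.9 kcal/mol, is larger than that of partner B, 6.7 kcal/mol. Once reshaped, the two partners meet with an electronic interaction energy of -13.4 kcal/mol between the two distorted partners at the transition state at B3LYP-D3(BJ)/def2-SVP in the gas phase.

Which pair of frontier orbitals deserves attention? The gap from the HOMO of partner B to the LUMO of partner A at B3LYP-D3(BJ)/def2-SVP, 5.7 eV, is smaller than the gap from the HOMO of partner A to the LUMO of partner B at B3LYP-D3(BJ)/def2-SVP, 7.6 eV.

Where do the atoms stand at the saddle point? The optimised structure has C4-C6 at 2.23 Å at the transition state. The forecast of 2.20 Å for C4-C6 was 0.03 Å too short, which counts as a hit. For the other new bond, the same structure has O7-C3 at 2.27 Å. The forecast of 2.45 Å for O7-C3 was 0.18 Å too long. For scale, the finished ring has C4-C6 at 1.44 Å at the product end of the path and O7-C3 at 1.34 Å.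

Lengths alone leave open what has happened to the electrons, so two further definitions are needed. Here charges are IAO charges and bond orders are Wiberg bond orders in the IAO basis, at B3LYP-D3(BJ)/def2-SVP.

Has charge passed between the partners? The saddle point shows a net charge of -0.02 e on partner A at the transition state and a net charge of 0.02 e on partner B at the transition state. At the oxygen terminus the calculation has O7 with a charge of -0.36 e at the reactant end of the path and O7 with a charge of -0.31 e at the transition state. At the hydrogen-bearing alkyne carbon it has C3 with a charge of -0.25 e at the reactant end of the path and C3 with a charge of -0.19 e at the transition state.

What of the bonds inside the partners? The saddle point carries a bond order of 1.41 for N8-O7, a bond order of 2.09 for C4-N8 and a bond order of 2.59 for C6-C3. The new contacts carry a bond order of 0.26 for C4-C6 and a bond order of 0.22 for O7-C3.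

How far have those two contacts come? C4-C6 stands at 22% of its change in bond order, and O7-C3 stands at 19% of its change in bond order. The structure has a synchronicity of 0.94 at the transition state, and C4-C6 and O7-C3 are about equally far along at the transition state. On average the two forming bonds stand at 20% of their change in bond order at the transition state. The blind forecast that the transition state would be early holds: this is an early transition state.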